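Can you walk me through this reaction, `FC(F)c1cccc[n:8]1.C[C:6](=[O:3])[O:2][OH:9]>>FC(F)c1cccc[n+:8]1[O-:9].C[C:6]([OH:3])=[O:2]`, bond by bond, and tell me how high the barrier is?

Let us start with what is drawn. In `FC(F)c1cccc[n:8]1` the ring nitrogen is N8, and the difluoromethyl group sits on the ring carbon next to it. In `C[C:6](=[O:3])[O:2][OH:9]` O9 carries H9 and is joined to O2. O2 sits on C6, and C6 also carries the carbonyl oxygen O3 and a methyl group.

Now compare the products. In `FC(F)c1cccc[n+:8]1[O-:9]` O9 sits on N8. In `C[C:6]([OH:3])=[O:2]` the former H9 sits on O3, and O2 is the doubly bonded oxygen on C6. So N8-O9 and H9-O3 form, O9-H9 and O9-O2 break, C6-O3 drops to a single bond and O2-C6 rises to a double bond.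

As drawn, from left to right, this step is an oxidation of a pyridine at nitrogen to its N-oxide by a peracid.

From these structures alone one would expect N8 to attack O9 along the O9-O2 axis as that bond breaks. The forecaster reasoned that the difluoromethyl group would lower the energy of the nitrogen lone pair and raise the barrier. It argued that the gas phase would leave the developing charge separation unstabilised and that the barrier should not be small. The forecaster reasoned that N8 would approach O9 first, so N8-O9 should change before O9-O2. The forecaster reasoned that a product side much more stable than the transition state would put the saddle roughly midway, so the transition state should be central. It pictured the proton shift to O3 lagging behind the heavy atoms and finishing only past the saddle, which would give the path two stages.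

Now we can walk along the path with the calculation. For the energies, unless something else is named, an energy here is an electronic energy at B3LYP-D3(BJ)/def2-SVP in the gas phase, and a barrier is counted from the complex of the two partners. The bond orders are of Wiberg's kind, in the IAO basis.

Look at O9 and the three atoms around it, N8, O2 and H9. At 24% of the stretch of the path in which the bonds change the electronic energy at B3LYP-D3(BJ)/def2-SVP in the gas phase is 23.3 kcal/mol above the complex of the two partners, with N8-O9 at 2.00 Å (bond order 0.26), H9-O3 at 1.63 Å (0.14), O9-H9 at 1.00 Å (0.71), O9-O2 at 1.70 Å (0.68).

Where does the transition state lie? The transition state lies at 49% of the stretch of the path in which the bonds change. The blind forecast that the transition state would be central does not hold: the four forming and breaking bonds have made 32% of their change in bond order at the transition state, on average: by that measure (under 40% early, over 60% late) it is early; where it lies on the way, in per cent of the stretch, is another measure.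

How high does it stand? For this climb the calculation offers a barrier in electronic energy above the complex of the two partners at ωB97M-V/def2-TZVP//B3LYP-D3(BJ)/def2-SVP in the gas phase that comes to 32.5 kcal/mol. Beside it stands a barrier in electronic energy above the complex of the two partners at B3LYP-D3(BJ)/def2-SVP in the gas phase that comes to 26.9 kcal/mol. The blind forecast of 22.0 kcal/mol for the barrier in electronic energy above the complex of the two partners at B3LYP-D3(BJ)/def2-SVP in the gas phase was 4.9 kcal/mol too low.

Do the four bonds change together or one after the other? Along the path O9-O2 changes before O9-H9, and along the path O9-O2 changes before H9-O3. For the two bonds of O9 to heavy atoms, the blind forecast that N8-O9 would change before O9-O2 along the path stays open: the calculation does not settle it. The forecast that the path would run in two stages does not hold: the path runs in one stage.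

Next, look at H9, which stands between O9 and O3. At 97% of the stretch of the path in which the bonds change the electronic energy at B3LYP-D3(BJ)/def2-SVP in the gas phase is 1.8 kcal/mol below the complex of the two partners, with N8-O9 at 1.42 Å (bond order 1.09), H9-O3 at 1.03 Å (0.66), O9-H9 at 1.50 Å (0.20), O9-O2 at 2.26 Å (0.03). The point at 97% of that stretch is not the path's end: its energy stands 27.8 kcal/mol above the minimum at the product end of the path. The path as a whole has a -29.6 kcal/mol reaction energy in electronic energy between the minima at the two ends of the path at B3LYP-D3(BJ)/def2-SVP in the gas phase.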